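`N#Cc1cccc([C:3]2=[CH:9][CH:7]=[CH:8][CH2:1][S:4](=O)(=O)[CH2:2]2)c1`

Sulfur S4 stands in a seven-membered ring and carries two oxo oxygens, and each of its two ring neighbours, C1 and C2, is a methylene carbon. C1 is bonded to C8, a vinylic carbon with one hydrogen. C2 is bonded to C3, a vinylic carbon with no hydrogen, which bears a phenyl ring with a cyano group meta to the point of attachment. The reaction as drawn is `N#Cc1cccc([C:3]2=[CH:9][CH:7]=[CH:8][CH2:1][S:4](=O)(=O)[CH2:2]2)c1>>N#Cc1cccc([C:3](/[CH:9]=[CH:7]\[CH:8]=[CH2:1])=[CH2:2])c1.O=[S:4]=O`.

As drawn, from left to right, this step is a cheletropic loss of sulfur dioxide from a 2,7-dihydrothiepine 1,1-dioxide to a hexa-1,3,5-triene whose middle double bond is cis along the chain.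

In the reactant, `N#Cc1cccc([C:3]2=[CH:9][CH:7]=[CH:8][CH2:1][S:4](=O)(=O)[CH2:2]2)c1`, the six ring carbons form an unbroken chain from C1 through C8, C7, C9 and C3 to C2, and S4 joins the two ends of that chain. Along it, C3-C9 and C7-C8 are drawn as double bonds, linked by the single bond C9-C7, with one hydrogen on each of C9, C7 and C8. Two bonds break in the step: C1-S4 and C2-S4. S4 and its two oxygens make up one product, sulfur dioxide, `O=S=O`. The six carbons make up the other, the open-chain triene `[CH2:1]=[CH:8]/[CH:7]=[CH:9]\[C:3](=[CH2:2])c1cccc(C#N)c1`. C1-C8 rises to a double bond. C7-C9 rises to a double bond. C3-C2 rises to a double bond. C8-C7 drops to a single bond. C9-C3 drops to a single bond. C1 and C2 now stand as terminal methylene carbons, each bonded to no sulfur, and C3 bears the aryl ring at a branch point of the chain.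

The two barriers told here count from the reactant at its lowest located minimum; in this class one molecule passes through the saddle point; all at B3LYP-D3(BJ)/def2-SVP, geometries and harmonic frequencies too, as an ideal gas at 298.15 K and 1 atm. The Gibbs free energy of activation is the electronic barrier plus the changes in zero-point energy and thermal enthalpy, plus the entropy term, which is minus the temperature times the change in entropy. This step's barrier goes from 21.3 kcal/mol in electronic energy to 17.3 kcal/mol in free energy: by -4.0 kcal/mol. One molecule keeps its translation and nearly all its rotation: the entropy term alone comes to -1.9 kcal/mol. 109 steps of the class are counted: their median correction is -4.0 kcal/mol, and four of five run from -4.7 kcal/mol to -3.1 kcal/mol; this step's correction lies inside that range. The rule to carry over: electronic barrier less 4.0 kcal/mol gives the barrier in free energy, within 0.9 kcal/mol for at least four in five counted steps. Here: 21.3 kcal/mol less 4.0 kcal/mol leaves 17.3 kcal/mol, against 17.3 kcal/mol computed: 0.0 kcal/mol apart, inside the margin. B3LYP-D3(BJ)/def2-SVP puts this step's electronic barrier too low: on the same geometries ωB97M-V/def2-TZVP gives 38.2 kcal/mol.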